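Look at the groups on the reacting atoms in `O=[c:3]1[o:6][c:7](-c2ccc(-c3ccncc3)cc2)[n:8][s:4]1>>O=[C:3]=[O:6].c1cc(-c2ccc([C:7]#[N+:8][S-:4])cc2)ccn1`. C3 carries a carbonyl oxygen outside the ring. C7 carries the aryl arm: a benzene ring with a pyridine ring on the carbon para to C7, the pyridine being joined through the carbon opposite its nitrogen. C3 and C7 are the two ring atoms that carry anything outside the ring, and none of the five ring atoms carries a hydrogen.

The step drawn here, read from left to right, is a loss of carbon dioxide from a 1,3,4-oxathiazol-2-one to a nitrile sulfide.

The left side is one molecule, `O=[c:3]1[o:6][c:7](-c2ccc(-c3ccncc3)cc2)[n:8][s:4]1`, whose five-membered ring runs C3, O6, C7, N8, S4 and closes back on C3. It has no formal charges as drawn. The right side is two molecules. `O=[C:3]=[O:6]` is carbon dioxide, built from C3, O6 and the carbonyl oxygen. `[S-:4][N+:8]#[C:7]c1ccc(-c2ccncc2)cc1` is the nitrile sulfide, an open chain of C7, N8 and S4 at the end of the aryl arm, drawn with a formal positive charge on N8 and a formal negative charge on S4.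

Two ring bonds break: C7-O6 and S4-C3. No bond forms between a new pair of atoms. C3-O6 rises to a double bond, which gives C3 a double bond to each of its two oxygens. C7-N8 is drawn as a triple bond on the product side.

The level is B3LYP-D3(BJ)/def2-SVP in the gas phase, for geometries and harmonic frequencies too; throughout this class one molecule becomes two; both reaction energies are differences between the separate, relaxed molecules of the two sides, product side less reactant side; each species counts as an ideal gas at 1 atm, 298.15 K. This step's reaction energy is 14.6 kcal/mol in electronic energy and 0.8 kcal/mol in free energy: a correction of -13.8 kcal/mol. By itself the entropy term is -12.4 kcal/mol: each of the two products has translation and rotation of its own, where the one reactant had a single share; zero-point energy and thermal enthalpy make up the other -1.4 kcal/mol of the correction. Whatever the class, over 8,144 computed steps in which one molecule becomes two, the largest with 24 non-hydrogen atoms, the correction has a median of -15.1 kcal/mol, and four in five lie between -17.1 kcal/mol and -13.3 kcal/mol; where no class is known, take 15.1 kcal/mol off the electronic reaction energy and keep a margin of 2.0 kcal/mol. That margin comes from the steps counted, most of which lose a small molecule, and does not hold for every class: many steps that split a molecule take off about 18 kcal/mol. In this class by itself 261 steps are counted: a median correction of -14.0 kcal/mol, with four in five from -14.4 kcal/mol to -13.8 kcal/mol; this step lies at the upper end of that range. The finer rule puts the reaction energy in free energy of a further step of the class at its electronic reaction energy less 14.0 kcal/mol, margin 0.4 kcal/mol, that range's farthest reach from its median; what the margin covers is the correction's spread, not the error of a reaction energy. Worked on this step, the rule by the count of molecules gives -0.5 kcal/mol; computed: 0.8 kcal/mol; 1.3 kcal/mol apart, inside the count's margin of 2.0 kcal/mol. By the class's rule the estimate is 14.6 kcal/mol less 14.0 kcal/mol, or 0.6 kcal/mol: a gap of 0.2 kcal/mol to the computed 0.8 kcal/mol, inside that rule's margin of 0.4 kcal/mol; of the two the class's rule lands nearer.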